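Drawn as `O=[C:5]=[C:4](Cl)Cl.CC(C)C(C)(C)[C:3]#[CH:9]>>CC(C)C(C)(C)[C:3]1=[CH:9][C:4](Cl)(Cl)[C:5]1=O`, the step has two chlorine atoms on C4 and a doubly bonded oxygen on C5. On the other partner, C9 carries one hydrogen. C3 carries a quaternary carbon, which bears two methyl groups and an isopropyl group.

Which bonds must change? Two bonds form, C4-C9 and C5-C3. C4-C5 drops to a single bond, and C3-C9 is drawn triple on the left and double on the right. The product holds a four-membered ring. The step drawn here, read from left to right, is a [2+2] cycloaddition of a ketene with an alkyne to a cyclobutenone.

How high is the saddle point between these structures, what kind of energy does that height refer to, and where does the count begin? The first of these needs a convention: unless something else is named, barriers are counted from the separated molecules and given in electronic energy, in the gas phase, at ωB97M-V/def2-TZVP//B3LYP-D3(BJ)/def2-SVP. On that footing, the calculation gives a barrier that comes to 17.0 kcal/mol above the separated molecules, in electronic energy at ωB97M-V/def2-TZVP//B3LYP-D3(BJ)/def2-SVP in the gas phase.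

Does this number stay the same when the kind of energy changes? Zero-point energy is the energy of vibration that a molecule keeps even in its lowest state. Once it is included, the step has a barrier that comes to 17.5 kcal/mol above the separated molecules, in electronic energy with zero-point energy at ωB97M-V/def2-TZVP//B3LYP-D3(BJ)/def2-SVP in the gas phase. Enthalpy comes next, with a barrier that comes to 16.9 kcal/mol above the separated molecules, in enthalpy at ωB97M-V/def2-TZVP//B3LYP-D3(BJ)/def2-SVP in the gas phase.

What happens in free energy? The harmonic treatment yields a barrier that comes to 30.9 kcal/mol above the separated molecules, in free energy (harmonic, 1 atm) at ωB97M-V/def2-TZVP//B3LYP-D3(BJ)/def2-SVP in the gas phase. The treatment of low modes leads to a barrier that comes to 31.6 kcal/mol above the separated molecules, in free energy (low modes after Grimme, 1 atm) at ωB97M-V/def2-TZVP//B3LYP-D3(BJ)/def2-SVP in the gas phase. The standard state is the next thing to vary, and the harmonic treatment then gives a barrier that comes to 29.0 kcal/mol above the separated molecules, in free energy (harmonic, 1 M) at ωB97M-V/def2-TZVP//B3LYP-D3(BJ)/def2-SVP in the gas phase. With the low modes treated in the same way, the step has a barrier that comes to 29.7 kcal/mol above the separated molecules, in free energy (low modes after Grimme, 1 M) at ωB97M-V/def2-TZVP//B3LYP-D3(BJ)/def2-SVP in the gas phase.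

From where is the barrier counted? The partners can be taken as separated molecules or as the complex that they form, and that complex is a zero of its own. From this second zero, the calculation places a barrier that comes to 20.7 kcal/mol above the complex of the two partners, in electronic energy at ωB97M-V/def2-TZVP//B3LYP-D3(BJ)/def2-SVP in the gas phase. The same saddle point also stands at a barrier that comes to 24.8 kcal/mol above the complex of the two partners, in free energy (harmonic, 1 M) at ωB97M-V/def2-TZVP//B3LYP-D3(BJ)/def2-SVP in the gas phase.

How far apart do the two zeros lie at the level of the geometries? Counted from the complex of the two partners the barrier in electronic energy at B3LYP-D3(BJ)/def2-SVP in the gas phase is 5.8 kcal/mol higher than counted from the separated molecules. One caution: in a basis of this size each partner borrows the other's basis functions once the two are close, which lowers the complex and the transition state by a few kcal/mol against the separated molecules (basis-set superposition).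

Where does the step lead? The step has a -51.2 kcal/mol reaction energy between the minima at the two ends of the path, in electronic energy at B3LYP-D3(BJ)/def2-SVP in the gas phase. The path has a -50.9 kcal/mol reaction energy between the minima at the two ends of the path, in electronic energy at ωB97M-V/def2-TZVP//B3LYP-D3(BJ)/def2-SVP in the gas phase.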